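Two bonds have to be made in `FC(F)(F)[C:8]#[N+:9][S-:4].C/[N:3]=[CH:5]/CC(F)F>>C[N:3]1[S:4][N:9]=[C:8](C(F)(F)F)[C@@H:5]1CC(F)F`: C8-C5 and S4-N3. The triple bond C8-N9 becomes a double bond and C5-N3 drops to a single bond, each still joining its two atoms. The step drawn here, read from left to right, is a 1,3-dipolar cycloaddition of a nitrile sulfide to an imine. This way round is computed here as a rival to the other one; whether partners of these two kinds take it in an experiment is not said here. Partner A is `FC(F)(F)[C:8]#[N+:9][S-:4]`, which bears S4, C8 and N9, and partner B is `C/[N:3]=[CH:5]/CC(F)F`, which bears N3 and C5.

Reading the drawing atom by atom, S4 is the terminal atom of partner A and carries the formal negative charge, while N9 beside it carries the formal positive charge. C8 bears a trifluoromethyl group. In partner B, N3 bears a methyl group, and C5 bears one hydrogen and a difluoroethyl chain. The new bonds join the two ends of partner A to the two ends of the carbon-nitrogen double bond of partner B, so the product is a five-membered ring. This leaves several questions open. Does a single passage over one saddle point carry both bonds, or does an intermediate lie between? What do the new bonds look like at the top of the path? Which partner gives electrons to the other, and what does it cost to bend each of them into shape?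

The calculation locates a transition state with a single imaginary frequency of 317i cm-1, and the path runs in one stage. The optimised structure has lengths of 2.16 Å for C8-C5 and 2.61 Å for S4-N3 at the transition state. The path ends with C8-C5 measuring 1.53 Å at the product end of the path and S4-N3 measuring 1.75 Å.

The bond orders are of Wiberg's kind, in the IAO basis and the charges are IAO charges, at B3LYP-D3(BJ)/def2-SVP. In these terms, how has each new bond progressed at the saddle point? The bond order of C8-C5 at the transition state, 0.32, is larger than that of S4-N3, 0.26. C8-C5 has made 33% of its change in bond order at the transition state, and S4-N3 has made 26% of its change in bond order. The two bonds that keep their atoms show a C8-N9 bond order of 2.07 and a C5-N3 bond order of 1.63. Where between reactant and product does this structure lie? On average the two forming bonds stand at 30% of their change in bond order, and this is an early transition state.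

Unless something else is named, an energy here is an electronic energy at ωB97M-V/def2-TZVP on geometries from B3LYP-D3(BJ)/def2-SVP in the gas phase, and a barrier is counted from the separated molecules.

Turning to the flow of electrons, the frontier orbitals of the separate partners come in. The gap from the HOMO of partner B to the LUMO of partner A at B3LYP-D3(BJ)/def2-SVP, 5.4 eV, is smaller than the gap from the HOMO of partner A to the LUMO of partner B at B3LYP-D3(BJ)/def2-SVP, 6.5 eV. The charges on the two partners at the saddle point are a net charge of 0.02 e on partner A at the transition state and a net charge of -0.02 e on partner B at the transition state.

And the cost of bending? The electronic distortion energy of partner B at B3LYP-D3(BJ)/def2-SVP in the gas phase, 6.3 kcal/mol, is smaller than that of partner A, 17.0 kcal/mol. Against this stands an electronic interaction energy of -18.3 kcal/mol between the two distorted partners at the transition state at B3LYP-D3(BJ)/def2-SVP in the gas phase.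

How high is the climb to this saddle point? The computed answer is a 10.2 kcal/mol barrier in electronic energy above the separated molecules at ωB97M-V/def2-TZVP//B3LYP-D3(BJ)/def2-SVP in the gas phase. Where does the step end? The calculation arrives at a reaction energy in electronic energy between the separate, relaxed molecules of the two sides at ωB97M-V/def2-TZVP//B3LYP-D3(BJ)/def2-SVP in the gas phase that comes to -48.9 kcal/mol.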